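Two bonds have to change in `CC(C)(C)[C:2](=O)[O:7]/[CH:4]=[CH:5]\[CH:9]=[N:8]\C>>CC(C)(C)[C:2](=O)[N:8](C)/[CH:9]=[CH:5]\[CH:4]=[O:7]`: N8-C2 forms and O7-C2 breaks. The step drawn here, read from left to right, is a 1,5-shift of an acyl group from oxygen to nitrogen.

The reactant, `C/[N:8]=[CH:9]/[CH:5]=[CH:4]\[O:7][C:2](=O)C(C)(C)C`, holds an enol ester and an imine in one open chain, and every atom in it is formally neutral. The carbonyl carbon C2 is bonded to a tert-butyl group and to its carbonyl oxygen, and its third neighbour is O7. O7 is joined to C4, and C4 carries a double bond to C5. C5 is joined by a single bond to C9, and C9 carries a double bond to N8. N8 bears a methyl group. C4, C5 and C9 each carry one hydrogen. The chain O7, C4, C5, C9, N8 thus runs over five atoms, with oxygen at one end and nitrogen at the other, and the acyl group sits on the oxygen end.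

The product, `C[N:8](/[CH:9]=[CH:5]\[CH:4]=[O:7])[C:2](=O)C(C)(C)C`, is built from the same atoms. C2 still carries the tert-butyl group and the carbonyl oxygen, and its third neighbour is now N8, so that C2 belongs to an amide. N8 is bonded to three carbons: C2, C9 and the carbon of its methyl group. At the other end of the chain, C4 and O7 make up an aldehyde, with C4 still holding its one hydrogen.

Seen from C2, one neighbour is exchanged for another, and both bonds that are drawn as forming or breaking meet at this atom. Seen from O7, two carbon neighbours, C2 and C4, become one. Seen from N8, two carbon neighbours, C9 and the methyl carbon, become three.

Inside the chain the atoms stay linked in the same sequence, and the double bonds change places. C4-O7 rises to a double bond. C5-C4 drops to a single bond. C9-C5 rises to a double bond. N8-C9 drops to a single bond.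

Where on the path between these two structures does the saddle point lie?

Counted from the minimum at the reactant end of the path, the energies are electronic, at B3LYP-D3(BJ)/def2-SVP in the gas phase; how far a bond has come is measured by the share made of its change in Wiberg bond order from end to end of the path. The step has a barrier of 10.2 kcal/mol and a reaction energy of -2.9 kcal/mol. The saddle point has N8-C2 at 1.87 Å (bond order 0.47) and O7-C2 at 1.61 Å (bond order 0.62). 43%: so far, on the mean, the two forming and breaking bonds have come at the saddle point; over 35 steps of the class, computed alike, the median is 37%, and the middle eight tenths run from 31% to 41%: this step lies over the upper end of that span. These steps split at their median reaction energy, -6.4 kcal/mol: the more downhill half has its saddle points at a median of 35%, the other half at 37%: in this class the bonds have come less far at the saddle points of the more downhill steps; this step is of the less downhill half. Three classes computed alike, in the order of their median reaction energies, each with that median and with the median of how far the bonds have come at its saddle points: a 1,3-dipolar cycloaddition of a nitrile oxide to a nitrile, 69 steps: -52.6 kcal/mol, 21%; a [3,3]-sigmatropic rearrangement of an allylic cyanate or thiocyanate to an isocyanate or isothiocyanate, 168 steps: -29.7 kcal/mol, 38%; this step's class, 35 steps: -6.4 kcal/mol, 37%. Within 6 points of the median of this step's class: there lie eight of ten or more of its steps, and so much a next step of the class has to allow for; less far the more downhill that next step is.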